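`C[N:7]([C:9](CC#N)=[O:8])[Si:3](C)(C)C`

Let us look at the board. N7 carries a methyl group and the trimethylsilyl group through Si3, and it is bonded to the carbonyl carbon C9. C9 carries O8 and a methylene carbon, and that methylene carbon carries the cyano group. Here is the step as drawn: `C[N:7]([C:9](CC#N)=[O:8])[Si:3](C)(C)C>>C/[N:7]=[C:9](\CC#N)[O:8][Si:3](C)(C)C`. As drawn, from left to right, this step is a 1,3-shift of a silyl group from nitrogen to oxygen. On the right of the arrow N7 keeps its methyl group and O8 carries the trimethylsilyl group. Si3-O8 forms and Si3-N7 breaks, N7-C9 rises to a double bond and C9-O8 drops to a single bond.

What would we expect from these structures alone? The forecaster reasoned that silicon would be the decisive atom. It thought silicon would readily expand its coordination. The forecaster pictured O8 bonding to Si3 with Si3-N7 still largely intact. Si3-O8 should therefore change before Si3-N7, and Si3-N7 should lengthen mainly after that. The transition state should be a pentacoordinate silicon holding both partial bonds. It should lie roughly midway between the two ends. The forecaster argued that a step close to thermoneutral would also point to a central transition state. A single smooth stage was expected, through one transition state and with no intermediate. The forecaster judged that the cyclic arrangement and the pentacoordinate silicon would set the cost of the barrier. It thought the cyanomethyl group on C9 would have a small net effect.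

Now we follow the path from the reactant end. Energies are given in electronic energy at B3LYP-D3(BJ)/def2-SVP in the gas phase, unless something else is named, and a barrier is counted from the minimum at the reactant end of the path. By bond order is meant the Wiberg bond order in the IAO basis, by charge the IAO charge. Our eyes go to Si3-O8 and Si3-N7: at 1% of the stretch of the path in which the bonds change the electronic energy at B3LYP-D3(BJ)/def2-SVP in the gas phase is 7.6 kcal/mol above the minimum at the reactant end of the path, with Si3-O8 at 2.60 Å (bond order 0.06), Si3-N7 at 1.85 Å (0.70).

Where does the transition state lie? The transition state comes at 43% of the stretch of the path in which the bonds change. The blind forecast that the transition state would be central holds: judged by how far the bond changes have come at the transition state, 49% on average (under 40% early, over 60% late), the transition state is central; the per cent of the stretch says where it lies on the way, which is another measure.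

How high is the climb to it? The calculation gives an 18.1 kcal/mol barrier in electronic energy above the minimum at the reactant end of the path at ωB97M-V/def2-TZVP//B3LYP-D3(BJ)/def2-SVP in the gas phase, beside a 19.9 kcal/mol barrier in electronic energy above the minimum at the reactant end of the path at B3LYP-D3(BJ)/def2-SVP in the gas phase. The blind forecast of 24.0 kcal/mol for the barrier in electronic energy above the minimum at the reactant end of the path at B3LYP-D3(BJ)/def2-SVP in the gas phase was 4.1 kcal/mol too high.

Do Si3-O8 and Si3-N7 change together or one after the other? The blind forecast that Si3-O8 would change before Si3-N7 along the path has the numbers leaning in its favour: they put Si3-O8 ahead, though not by enough on every measure for a firm call.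

Now the shape of the profile. The forecast that the path would run in one stage holds: the path runs in one stage.

We come back to Si3-O8 and Si3-N7: at 51% of the stretch of the path in which the bonds change the electronic energy at B3LYP-D3(BJ)/def2-SVP in the gas phase is 19.6 kcal/mol above the minimum at the reactant end of the path, with Si3-O8 at 1.94 Å (bond order 0.46), Si3-N7 at 2.13 Å (0.36). The point at 51% of that stretch is not the path's end: its energy stands 15.0 kcal/mol above the minimum at the product end of the path. The calculation finds a 4.6 kcal/mol reaction energy in electronic energy between the minima at the two ends of the path at B3LYP-D3(BJ)/def2-SVP in the gas phase.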